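A: The forecaster could see the structures, the bonds that change, the level and the medium. It could see no number of the calculation.

B: Then start from the drawing.

A: The drawn step is `FC(F)[C:3](/[CH:5]=[CH:1]/CCC[CH:9]=[CH2:6])=[CH2:2]>>FC(F)[C:3]1=[CH:5][C@H:1]2CCC[C@@H:9]2[CH2:6][CH2:2]1`.

B: What class of step is that?

A: The step drawn here, read from left to right, is an intramolecular Diels-Alder reaction.

B: Read the atoms for me.

A: The diene runs along C2, C3, C5 and C1, with double bonds at C3-C2 and C1-C5. The difluoromethyl group sits on C3. The other double bond is C9-C6, and C6 is a methylene end. A chain of three methylene carbons joins C1 to C9. Two bonds form, C1-C9 and C2-C6. C5-C3 rises to a double bond, while C1-C5, C3-C2 and C9-C6 drop to single bonds. The product `FC(F)C1=C[C@H]2CCC[C@@H]2CC1` has a six-membered ring fused to a five-membered ring. The path here is the trans one.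

B: What did the forecaster make of the barrier?

A: The forecaster reasoned that neither partner was strongly activated. It thought the difluoromethyl group would perturb the diene only mildly.

B: And the chain?

A: The forecaster judged that the trans arrangement would twist the three-carbon link and add to the barrier. It concluded that the barrier should stay at the level of two unactivated partners, raised by that twist.

B: And the two new bonds?

A: The forecaster reasoned that the tether should hold C1-C9 in place, so that this bond would be the shorter one. It expected C2-C6, between the two free termini, to be longer.

B: The overall look of the saddle point?

A: It pictured the diene as partly flattened and expected a transition state in a central position.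

B: Now the calculation. How high is the climb?

A: For all the energies, unless the sentence names something else, read every energy as electronic energy at ωB97M-V/def2-TZVP on geometries from B3LYP-D3(BJ)/def2-SVP in the gas phase and every barrier as measured from the minimum at the reactant end of the path. The calculation gives a 22.8 kcal/mol barrier above the minimum at the reactant end of the path, in electronic energy at ωB97M-V/def2-TZVP//B3LYP-D3(BJ)/def2-SVP in the gas phase. The blind forecast of 28.0 kcal/mol for the barrier in electronic energy above the minimum at the reactant end of the path at ωB97M-V/def2-TZVP//B3LYP-D3(BJ)/def2-SVP in the gas phase was 5.2 kcal/mol too high.

B: And the step as a whole?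

A: It comes to a reaction energy of -42.1 kcal/mol between the minima at the two ends of the path, in electronic energy at ωB97M-V/def2-TZVP//B3LYP-D3(BJ)/def2-SVP in the gas phase.

B: Go to the geometry. Take the bond to the chain carbon C9.

A: The optimised structure has a C1-C9 distance of 2.27 Å at the transition state. The forecast of 2.15 Å for C1-C9 was 0.12 Å too short, which counts as a hit.

B: The bond between the two ends?

A: Here the same structure shows a C2-C6 distance of 2.23 Å. The forecast of 2.30 Å for C2-C6 was 0.07 Å too long, which counts as a hit.

B: What do those bonds reach in the product?

A: There the calculation has a C1-C9 distance of 1.53 Å at the product end of the path and a C2-C6 distance of 1.54 Å. For the next numbers, charges are IAO charges and bond orders are Wiberg bond orders in the IAO basis, at B3LYP-D3(BJ)/def2-SVP.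

B: How far have the forming bonds come?

A: The saddle structure carries C1-C9 with a bond order of 0.32 at the transition state and C2-C6 with a bond order of 0.38.

B: And the bonds of the diene and the alkene?

A: Along the diene stand C5-C3 with a bond order of 1.33, C1-C5 with a bond order of 1.51 and C3-C2 with a bond order of 1.48. The alkene has C9-C6 with a bond order of 1.53.

B: Put the forming bonds on a scale from reactant to product.

A: C1-C9 has made 32% of its change in bond order, and C2-C6 has made 38% of its change in bond order. The two forming bonds have made 35% of their change in bond order on average.

B: Is there any intermediate on the way?

A: Along the path the bonds change in one stage.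

B: Where does that leave the saddle point?

A: The blind forecast that the transition state would be central does not hold: the saddle point is early.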